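Which numbers can be quoted as the barrier of the step drawn below? In `CC(=O)[C:3]#[N+:9][S-:2]`, C3 carries an acetyl group and is joined by a triple bond to N9, which bears S2; N9 has the formal positive charge and S2 the formal negative one. In `C/[CH:8]=[N:6]/c1ccc(Cl)cc1`, C8 carries a methyl group and a hydrogen and is double bonded to N6, which bears a chlorophenyl group. The step as drawn is `CC(=O)[C:3]#[N+:9][S-:2].C/[CH:8]=[N:6]/c1ccc(Cl)cc1>>CC(=O)[C:3]1=[N:9][S:2][N:6](c2ccc(Cl)cc2)[C@@H:8]1C`. Two bonds form, C3-C8 and S2-N6, and C8-N6 drops to a single bond. C3-N9, drawn triple on the left, is drawn double on the right. The acetyl group stays on C3, the methyl group on C8 and the chlorophenyl group on N6. The product holds a five-membered ring.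

As drawn, from left to right, this step is a 1,3-dipolar cycloaddition of a nitrile sulfide to an imine. This way round is one of two ways in which these two partners could add; calculation alone does not settle which way such partners take in an experiment.

How high is the saddle point between these partners? How far does that number move from one kind of energy to the next, and how far from one level of theory to the next?

Throughout, energies are given in electronic energy at ωB97M-V/def2-TZVP//B3LYP-D3(BJ)/def2-SVP in the gas phase and a barrier is counted from the separated molecules, unless something else is named. The starting number is a barrier of 12.4 kcal/mol at ωB97M-V/def2-TZVP//B3LYP-D3(BJ)/def2-SVP in the gas phase, in electronic energy, above the separated molecules. The next kind of energy brings a barrier of 13.3 kcal/mol at ωB97M-V/def2-TZVP//B3LYP-D3(BJ)/def2-SVP in the gas phase, in electronic energy with zero-point energy, above the separated molecules. The enthalpy of activation is the difference in enthalpy between the saddle point and the separated reactants. For this step the calculation has a barrier of 12.9 kcal/mol at ωB97M-V/def2-TZVP//B3LYP-D3(BJ)/def2-SVP in the gas phase, in enthalpy, above the separated molecules.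

Free energy comes with two treatments of the low modes and two standard states. The harmonic form places the step at a barrier of 26.2 kcal/mol at ωB97M-V/def2-TZVP//B3LYP-D3(BJ)/def2-SVP in the gas phase, in free energy (harmonic, 1 atm), above the separated molecules. The treatment of the low modes brings a barrier of 27.4 kcal/mol at ωB97M-V/def2-TZVP//B3LYP-D3(BJ)/def2-SVP in the gas phase, in free energy (low modes after Grimme, 1 atm), above the separated molecules. A change of standard state gives a barrier of 24.3 kcal/mol at ωB97M-V/def2-TZVP//B3LYP-D3(BJ)/def2-SVP in the gas phase, in free energy (harmonic, 1 M), above the separated molecules. With both changes the step has a barrier of 25.5 kcal/mol at ωB97M-V/def2-TZVP//B3LYP-D3(BJ)/def2-SVP in the gas phase, in free energy (low modes after Grimme, 1 M), above the separated molecules.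

The level of theory is the remaining question, and the geometries stay as they are. With the saddle point and the minima on both sides kept as optimised at B3LYP-D3(BJ)/def2-SVP, the barrier in electronic energy above the separated molecules in the gas phase comes to 4.2 kcal/mol at B3LYP-D3(BJ)/def2-SVP, 7.9 kcal/mol at B3LYP-D3(BJ)/def2-TZVP, 10.2 kcal/mol at M06-2X/6-31G(d), 3.8 kcal/mol at PBE0-D3(BJ)/def2-SVP and 12.4 kcal/mol at ωB97M-V/def2-TZVP. Each shift is now counted from the level of the geometry itself. Taking the basis set of the same functional, from B3LYP-D3(BJ)/def2-SVP to B3LYP-D3(BJ)/def2-TZVP//B3LYP-D3(BJ)/def2-SVP the barrier, counted from the separated molecules, rises by 3.7 kcal/mol; both barriers are in electronic energy in the gas phase. The next comparison runs as follows: from B3LYP-D3(BJ)/def2-SVP to M06-2X/6-31G(d)//B3LYP-D3(BJ)/def2-SVP the barrier, counted from the separated molecules, rises by 6.0 kcal/mol; both barriers are in electronic energy in the gas phase. For the remaining functional, from B3LYP-D3(BJ)/def2-SVP to PBE0-D3(BJ)/def2-SVP//B3LYP-D3(BJ)/def2-SVP the barrier, counted from the separated molecules, moves by 0.4 kcal/mol: the two values count as about the same; both barriers are in electronic energy in the gas phase.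

The step ends with a -33.0 kcal/mol reaction energy at ωB97M-V/def2-TZVP//B3LYP-D3(BJ)/def2-SVP in the gas phase, in electronic energy, between the minima at the two ends of the path. The same path shows a -19.8 kcal/mol reaction energy at B3LYP-D3(BJ)/def2-SVP in the gas phase, in electronic energy, between the minima at the two ends of the path.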